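`CC[B:4](CC)[CH2:5]/[CH:7]=[CH:9]/c1ccoc1>>CC[B:4](CC)[C@@H:9](c1ccoc1)[CH:7]=[CH2:5]`

`CC[B:4](CC)[CH2:5]/[CH:7]=[CH:9]/Cl>>CC[B:4](CC)[C@H:9](Cl)[CH:7]=[CH2:5]`

One class holds both reactions shown: taken from left to right as drawn, either one is a 1,3-borotropic shift of an allylboron compound.

One group separates the two structures: C9 carries a 3-furyl ring in the 3-furyl member and a chlorine atom in the chloro member. That ring has five atoms, one of them oxygen, and is attached through a ring carbon that is not bonded to the oxygen. On the left-hand side of each reaction stands an allylboron compound. Its boron atom, B4, carries two ethyl groups and is bonded to the methylene carbon C5; C5 is joined to C7, and C7 is double-bonded to C9. On the right-hand side of each stands the isomer with boron on C9, and C9 also carries C7, one hydrogen and the changed group. C7 and C5 now make up a vinyl group with C5 as its methylene end. For both members, B4-C9 forms and B4-C5 breaks. C5-C7 rises to a double bond, and C7-C9 drops to a single bond. The changed group stands directly on C9, an atom whose bonds change, on both sides. On the left-hand side it is four bonds from B4, and on the right-hand side it is two bonds from B4, with C9 between them.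

Only the medium changes; the reaction energies stay electronic and at B3LYP-D3(BJ)/def2-SVP; structures are not part of the comparison: reactants and products are the gas-phase ones in both media; reaction energies are ranked with their signs, the more negative being the lower, and not ranked at 1.0 kcal/mol or less apart; right-hand side less left-hand side, taken between the reactant and the product, each at its lowest located minimum: that is either member's reaction energy.

In the gas phase the 3-furyl member shows a reaction energy of 6.4 kcal/mol, the chloro member one of -1.8 kcal/mol; the difference comes to 8.2 kcal/mol, and the lower value belongs to the chloro member.

The 3-furyl member has a reaction energy of 6.5 kcal/mol in a conductor-like polarizable continuum model of acetonitrile, the chloro member one of -1.5 kcal/mol; the chloro member's reaction energy is the lower of the two, by 8.0 kcal/mol.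

Subtracting the 3-furyl member's reaction energy from the chloro member's gives the energy of a formal exchange: the chloro member's reaction forwards, the 3-furyl member's backwards.

On going from the gas phase to the conductor-like model of acetonitrile the reaction energy of the 3-furyl member shifts by +0.1 kcal/mol, the one of the chloro member by +0.3 kcal/mol; the difference reads -8.2 kcal/mol in the gas phase and -8.0 kcal/mol in the conductor-like model of acetonitrile and so changes by 0.2 kcal/mol.

From 89 reactions of this class 88 pairs were formed and counted: this change of medium shifts a reaction energy by 0.3 kcal/mol and the difference within a pair by 0.4 kcal/mol, median sizes; in eight pairs out of ten the difference changes by at most 0.7 kcal/mol; of 69 pairs with a lower member in the gas phase, that member is still the lower in the conductor-like model of acetonitrile in 68, the other one in none, and the call is too close in 1; this pair is part of that count.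

Looking ahead to the next pair of this class, the difference in the gas phase is kept as the estimate in the conductor-like model of acetonitrile, with 0.7 kcal/mol either way covering eight cases out of ten; in 68 of the 69 ranked pairs the lower member stays the same; single reaction energies are shifted no more than differences in this class: 0.3 kcal/mol against 0.4 kcal/mol in the median; what is measured is the change of medium, not the error of the continuum model.

In this pair the difference changes by 0.2 kcal/mol, within the rule's 0.7 kcal/mol; and the chloro member keeps the lower reaction energy from the gas phase to the conductor-like model of acetonitrile.

How often such an estimate holds was counted on some computed cases of the class; for further cases it may hold less often.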